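What has to be made and broken in this reaction, `Fc1cc(F)cc([C:10]([CH:3]=[C:2]=[O:5])=[O:1])c1.C[C:6]#[C:9]C>>C[c:6]1[o:1][c:10](-c2cc(F)cc(F)c2)[cH:3][c:2](=[O:5])[c:9]1C`, and what barrier does it have?

As drawn, from left to right, this step is a [4+2] cycloaddition of an alpha-oxoketene with an alkyne to a 4H-pyran-4-one.

Let us take the bonds one at a time. Two have to be made: O1-C6 and C2-C9. Each joins one end of the alkyne to one end of the other molecule. None is broken outright as drawn; the remaining changes are changes of bond order.

Now look at the molecules that carry these changes. The first reactant, `[O:5]=[C:2]=[CH:3][C:10](=[O:1])c1cc(F)cc(F)c1`, is a ketene: C2 stands between O5 and C3, with a double bond to each. C3 bears one hydrogen and is joined to C10 by a single bond. C10 is a ketone carbon: it holds O1 by a double bond and bears a phenyl ring with a fluorine atom on each of the two meta positions. The second reactant, `C[C:6]#[C:9]C`, is an alkyne: C6 and C9 are joined by a triple bond, and each of them carries one methyl group.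

Along the chain from O1 to C2, the bonding shifts. O1-C10 drops to a single bond, C10-C3 rises to a double bond, and C3-C2 drops to a single bond. C6-C9 drops from a triple to a double bond. C2 keeps O5 as a carbonyl group, as drawn.

What is new in `C[c:6]1[o:1][c:10](-c2cc(F)cc(F)c2)[cH:3][c:2](=[O:5])[c:9]1C` is a six-membered ring of O1, C6, C9, C2, C3 and C10. The two methyl groups now stand on the neighbouring ring atoms C6 and C9, and O1 links C6 to C10, which still bears the fluorinated phenyl ring.

Both barriers are electronic energies in the gas phase, counted from the separated molecules, on geometries from B3LYP-D3(BJ)/def2-SVP.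

From M06-2X/def2-TZVP to ωB97M-V/def2-TZVP this step's barrier goes from 21.1 kcal/mol to 20.1 kcal/mol: by -1.0 kcal/mol.

The class's own record, 127 steps computed alike: a median move of -1.0 kcal/mol, eight of ten from -1.6 kcal/mol to -0.3 kcal/mol: this step lies inside that span.

A next step of this class computed alike: its barrier at M06-2X/def2-TZVP plus the class's median, give or take 0.7 kcal/mol, is what to expect at ωB97M-V/def2-TZVP: it held in eight of ten or more of these steps.

For this step too the sum came within the allowance: 20.1 kcal/mol, 0.0 kcal/mol from its barrier at ωB97M-V/def2-TZVP; with nothing added the two barriers lie 1.0 kcal/mol apart; this step is one of the 127 steps counted.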